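Look at `N#C[C:9]1=[C:5](c2cc(F)cc(F)c2)[C@@H:6]2O[C@H:8]1[CH:2]=[CH:1]2>>N#C[C:9]#[C:5]c1cc(F)cc(F)c1.o1[cH:6][cH:1][cH:2][cH:8]1` and name the bonds that have to be made and broken. Two break, C6-C5 and C8-C9, and every other change is a change of order between atoms already joined. As drawn, from left to right, this step is a retro-Diels-Alder loss of an alkyne from a 7-oxanorbornadiene to a furan.

What are you looking at on the left? It is a bicyclic molecule with an oxygen atom as one of its bridges. C6 and C8 are the two bridgeheads, each carrying one hydrogen and each bonded to that oxygen. Count the rings: C1, C2, C8, C9, C5 and C6 form a six-membered carbon ring, and the oxygen spans C6 and C8, giving two five-membered rings that share it. Two carbon bridges link the bridgeheads. One is C1 and C2, joined by a double bond, with one hydrogen on each carbon. The other is C5 and C9, also joined by a double bond, and this is the substituted one. What sits there? C9 bears the cyano group, and C5 bears a phenyl ring with two fluorine atoms, each meta to the ring carbon attached to C5. Neither C5 nor C9 carries a hydrogen.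

And what comes out on the right? One molecule becomes two. C9-C5 rises to a triple bond, and that pair of carbons leaves as the alkyne, with the cyano group on C9 and the fluorinated phenyl ring on C5. The oxygen stays with C6, C1, C2 and C8 in a five-membered ring, the furan. There C6-C1 and C2-C8 each rise to a double bond, C1-C2 drops to a single bond, and each of the four ring carbons bears one hydrogen.

The geometries come from B3LYP-D3(BJ)/def2-SVP; the barriers, electronic energies in the gas phase, count from the reactant at its lowest located minimum. The barrier of this step: 32.9 kcal/mol at B3LYP-D3(BJ)/def2-SVP; 31.4 kcal/mol at B3LYP-D3(BJ)/def2-TZVP; the move, -1.5 kcal/mol. That move has a median of -1.6 kcal/mol in its class (193 steps computed alike) and runs from -2.4 kcal/mol to -1.2 kcal/mol in eight of ten: this step lies inside that span. Add the class's median to a barrier at B3LYP-D3(BJ)/def2-SVP: in eight of ten or more of these steps the sum lay within 0.8 kcal/mol of the barrier at B3LYP-D3(BJ)/def2-TZVP; on a next step of the class allow for as much. For this step the sum is 31.3 kcal/mol and the barrier at B3LYP-D3(BJ)/def2-TZVP 31.4 kcal/mol: 0.1 kcal/mol apart, within the allowance; taken as it is, the barrier at B3LYP-D3(BJ)/def2-SVP misses that at B3LYP-D3(BJ)/def2-TZVP by 1.5 kcal/mol; this step is itself among the 193 steps counted. On the same geometries the more reliable ωB97M-V/def2-TZVP gives this step a barrier of 39.8 kcal/mol.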